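`[CH:8]#[N+:7][CH2-:9].C[C:6](C)=[CH:2]C#N`

What barrier does this step have in two kinds of calculation on one set of geometries, and what is to be allowed for on a next step of its class? The reaction as drawn, with a cyano group on C2 and two methyl groups on C6, is `[CH:8]#[N+:7][CH2-:9].C[C:6](C)=[CH:2]C#N>>C[C:6]1(C)[CH2:9][N:7]=[CH:8][C@@H:2]1C#N`. As drawn, from left to right, this step is a 1,3-dipolar cycloaddition of a nitrile ylide to an alkene.

The ylide `[CH:8]#[N+:7][CH2-:9]` is a chain of three heavy atoms: C8, N7 and C9. C8 bears one hydrogen and is joined to N7 by a triple bond. N7 stands between the two carbons and carries the formal positive charge. C9 is a methylene end with the formal negative charge, joined to N7 by a single bond as drawn. Neither carbon end of the ylide bears a substituent, only hydrogen.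

The alkene `C[C:6](C)=[CH:2]C#N` has its double bond at C2-C6. C2 bears one hydrogen and the cyano group, while C6 bears the two methyl groups and no hydrogen. The two alkene carbons thus differ in what they carry.

Two bonds form. C8-C2 joins C8 to the alkene carbon with the cyano group, and C9-C6 joins the methylene end to the alkene carbon with the two methyl groups. C2-C6 drops to a single bond.

The product `C[C:6]1(C)[CH2:9][N:7]=[CH:8][C@@H:2]1C#N` is neutral and holds a new five-membered ring of C2, C6, C9, N7 and C8. The triple bond of the ylide stands in that ring as a double bond between nitrogen and carbon. C6 now bears two methyl groups and two ring carbons, and C2, drawn as a stereocentre, bears its hydrogen, the cyano group and two ring carbons.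

Geometries from B3LYP-D3(BJ)/def2-SVP; on them electronic energies in the gas phase, barriers from the separated molecules. This step's barrier is 13.5 kcal/mol at B3LYP/def2-SVP and 6.0 kcal/mol at B3LYP-D3(BJ)/def2-SVP: it moves by -7.5 kcal/mol. Its class, 102 steps computed alike, has a median of -7.1 kcal/mol for that change, with eight of ten from -8.1 kcal/mol to -6.3 kcal/mol: this step lies inside that span. The barrier at B3LYP/def2-SVP with the class's median added came within 1.0 kcal/mol of the barrier at B3LYP-D3(BJ)/def2-SVP in eight of ten or more of these steps: allow for as much on a next step of the class. Held against this step: the sum, 6.4 kcal/mol, lies 0.4 kcal/mol from the barrier at B3LYP-D3(BJ)/def2-SVP, 6.0 kcal/mol: inside the allowance.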